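`C[C:1](=[CH2:4])[C:6](C1CCC1)=[N+:8]=[N-:3]`

One bond has to be made, C4-N3, in `C[C:1](=[CH2:4])[C:6](C1CCC1)=[N+:8]=[N-:3]>>C[C:1]1=[C:6](C2CCC2)[N:8]=[N:3][CH2:4]1`. Nothing is drawn as broken. As drawn, from left to right, this step is a 1,5-electrocyclisation of a vinyldiazo compound to a 3H-pyrazole. Around the new bond the drawing shifts: C4-C1 drops to a single bond, C1-C6 rises to a double bond, and C6-N8 drops to a single bond.

As someone who makes molecules, I read the drawing atom by atom before I look at any number. On the left, C6 is the diazo carbon, and it carries the cyclobutyl ring, C1 and N8. C1 carries the methyl group and the terminal methylene carbon C4. N8 holds the formal positive charge and the outer nitrogen N3 holds the formal negative charge. The new bond joins the two ends of the chain C4, C1, C6, N8, N3.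

On the right, the product has a five-membered ring, and the formal charges are gone. N8 is bonded to C6 and N3 is bonded to C4, with a double bond drawn between the two nitrogens. The methyl group stays on C1 and the cyclobutyl ring stays on C6, so these two groups stand on the two ends of the new ring double bond. C4 carries two hydrogens on both sides of the arrow.

What follows is electronic energy at B3LYP-D3(BJ)/def2-SVP in the gas phase wherever nothing else is named, with each barrier counted from the minimum at the reactant end of the path. Bond orders are Wiberg bond orders in the IAO basis. The bond to follow from here on is C4-N3, closing between the methylene carbon and the outer nitrogen.

How high is the climb from the reactant end? The climb comes out as a barrier in electronic energy above the minimum at the reactant end of the path at B3LYP-D3(BJ)/def2-SVP in the gas phase that comes to 23.2 kcal/mol. A second calculation on the same geometry gives a barrier in electronic energy above the minimum at the reactant end of the path at ωB97M-V/def2-TZVP//B3LYP-D3(BJ)/def2-SVP in the gas phase that comes to 23.9 kcal/mol.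

Where does the transition state lie? The transition state lies at 40% of the stretch of the path in which the bonds change. For the pair C4 and N3 at the top, 40% into the stretch of the path in which the bonds change, the electronic energy at B3LYP-D3(BJ)/def2-SVP in the gas phase stands at 23.2 kcal/mol above the minimum at the reactant end of the path; C4-N3 is 2.22 Å long (bond order 0.43).

How far has the bond change come at the transition state? Judged by how far the bond change has come at the transition state, 38% (under 40% early, over 60% late), the transition state is early; the per cent of the stretch says where it lies on the way, which is another measure. Along the path the bonds change in one stage.

Now look at C4 and N3 once more, on the other side of the top: 76% into the stretch of the path in which the bonds change, the electronic energy at B3LYP-D3(BJ)/def2-SVP in the gas phase stands at 9.0 kcal/mol above the minimum at the reactant end of the path; C4-N3 is 1.84 Å long (bond order 0.82).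

At 76% of that stretch the path is not yet at its end: the energy there lies 20.8 kcal/mol above the minimum at the product end of the path. Overall the step comes with a reaction energy in electronic energy between the minima at the two ends of the path at B3LYP-D3(BJ)/def2-SVP in the gas phase that comes to -11.8 kcal/mol.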